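Begin with what stays the same. Both reactions start from a three-membered ring of one carbon and two nitrogens, the carbon carrying a methyl group, and in both you watch a molecule of nitrogen leave. Look at the acetoxy member as drawn: `CC(=O)[O:5][C@:2]1(C)[N:4]=[N:6]1>>CC(=O)[O:5][C:2]C.[N:4]#[N:6]`. Which bonds go? C2 is bonded to N4 and to N6, C2-N4 breaks, C2-N6 breaks, and the two nitrogens depart as `N#N`. What remains is `C[C:2][O:5]C(C)=O`, a carbon bonded to its methyl group and to O5.

So what is different? One group. The methoxy member is `C[O:5][C:2]1(C)[N:4]=[N:6]1`, and it gives `C[C:2][O:5]C`. Where does the change sit? Right on C2, the atom whose two ring bonds both break, with O5 as the link in both members. That leaves you three questions. What happens to the barrier? Do C2-N4 and C2-N6 respond in the same way at the transition state? And where does each step end?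

Take the barrier. In everything that comes, energies are given in electronic energy at ωB97M-V/def2-TZVP//B3LYP-D3(BJ)/def2-SVP in the gas phase, unless something else is named, and a barrier is counted from the reactant at its lowest located minimum. With the swap of groups in place, from the acetoxy member to the methoxy member the barrier in electronic energy above the reactant at its lowest located minimum at ωB97M-V/def2-TZVP//B3LYP-D3(BJ)/def2-SVP in the gas phase goes down by 6.6 kcal/mol, from 36.1 kcal/mol to 29.5 kcal/mol.

Now open up the two transition states. For the progress of each bond, bond orders are Wiberg bond orders in the IAO basis, at B3LYP-D3(BJ)/def2-SVP. Put the two structures next to each other and take the bonds one at a time. Take C2-N4, one of the two bonds at the carbon that carries the varied group. How long is it? In the optimised structures, C2-N4 at the transition state of the acetoxy member, 2.06 Å, is longer than that bond at the transition state of the methoxy member, 1.71 Å. How far has it come? By the computed bond orders, the share of its change in bond order that C2-N4 has made at the transition state of the acetoxy member, 47%, is larger than that at the transition state of the methoxy member, 28%.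

Then ask the same of C2-N6, the other bond at C2. For its length, the calculation finds that C2-N6 at the transition state of the methoxy member, 2.01 Å, is longer than that bond at the transition state of the acetoxy member, 1.76 Å. For its progress, the share of its change in bond order that C2-N6 has made at the transition state of the acetoxy member, 35%, is smaller than that at the transition state of the methoxy member, 44%.

Now stay inside one member at a time. Within each transition state, C2-N6 at the transition state of the acetoxy member, 1.76 Å, is shorter than C2-N4, 2.06 Å, while C2-N6 at the transition state of the methoxy member, 2.01 Å, is longer than C2-N4, 1.71 Å. Where on the path does each stand? The transition state of the acetoxy member is central, and the transition state of the methoxy member is early.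

Where does each step end? Both finish as separate molecules, the nitrogen and the carbon fragment. For the two ends of the step, the computed result is that the reaction energy in electronic energy between the separate, relaxed molecules of the two sides at ωB97M-V/def2-TZVP//B3LYP-D3(BJ)/def2-SVP in the gas phase for the methoxy member, -1.7 kcal/mol, is lower than that for the acetoxy member, 8.6 kcal/mol.

Does the barrier go along with the C2-N6 distance at the transition state?

In this pair the lower barrier in electronic energy above the reactant at its lowest located minimum at ωB97M-V/def2-TZVP//B3LYP-D3(BJ)/def2-SVP in the gas phase goes with the longer C2-N6 distance at the transition state.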